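Which way round do these two molecules join, and how high is the barrier each way?

Good question, and we can take it slowly, beginning with what is drawn. The first molecule is `C[C:2]#[N+:7][CH2-:6]`. Its C2 carries a methyl group and is triple-bonded to N7. N7 holds the positive charge, and its other neighbour, C6, is a methylene end with the negative charge. The second molecule is `CS[C:1](C)=[CH2:9]`. Its C1 carries a methyl group and a methylthio group, and it is double-bonded to C9, a plain methylene end.

Take a pencil and mark those four carbons: C2 and C6 on one molecule, C1 and C9 on the other. Each new bond links one carbon of the first molecule to one carbon of the second, and there are two ways to pair them. In the substituted carbon at unsubstituted carbon path, C2 meets C9 and C6 meets C1: `C[C:2]#[N+:7][CH2-:6].CS[C:1](C)=[CH2:9]>>CS[C@@:1]1(C)[CH2:6][N:7]=[C:2](C)[CH2:9]1`. In the substituted carbon at substituted carbon path, C2 meets C1 and C6 meets C9: `C[C:2]#[N+:7][CH2-:6].CS[C:1](C)=[CH2:9]>>CS[C@:1]1(C)[C:2](C)=[N:7][CH2:6][CH2:9]1`. Either way two bonds form, and each product holds a five-membered ring with one nitrogen in it. On both paths C1-C9 drops to a single bond, and C2-N7 drops to a double bond.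

Here is what one would expect from the structures alone. The forecaster reasoned that C2 would be the electrophilic end of the first molecule and C6 its nucleophilic end, which is probably mistaken, as the nucleophilic end of such a nitrile ylide is usually the nitrile carbon, here C2. The forecaster reasoned that the sulfur on C1 would push electron density onto C9. The forecaster expected that the strongest new bond would join C9 to C2. From that premise about C6, the forecaster argued that the other pairing would put two nucleophilic carbons together in C6-C9. The forecaster argued that C2-C1 would join two substituted carbons and add a penalty. The forecaster expected that the substituted carbon at unsubstituted carbon path would have the lower barrier.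

Energies enter at this point, and the level is ωB97M-V/def2-TZVP//B3LYP-D3(BJ)/def2-SVP in the gas phase and the energies are given in electronic energy, unless something else is named; a barrier is counted from the separated molecules. The blind forecast that the substituted carbon at unsubstituted carbon path would have the lower barrier does not hold: the barrier in electronic energy above the separated molecules at ωB97M-V/def2-TZVP//B3LYP-D3(BJ)/def2-SVP in the gas phase on the substituted carbon at substituted carbon path, 5.7 kcal/mol, and that on the substituted carbon at unsubstituted carbon path, 6.6 kcal/mol, are about the same.

Now let us walk each path to its transition state and look at the new bonds there. On the way to `CS[C@@:1]1(C)[CH2:6][N:7]=[C:2](C)[CH2:9]1`, the optimised structure has lengths of 2.38 Å for C2-C9 and 2.58 Å for C6-C1 at the transition state of the substituted carbon at unsubstituted carbon path. Lengths alone leave open how far those bonds have come, and for that we need bond orders. The bond orders are of Wiberg's kind, in the IAO basis, at B3LYP-D3(BJ)/def2-SVP. C2-C9 has made 25% of its change in bond order at the transition state of the substituted carbon at unsubstituted carbon path, and C6-C1 has made 21% of its change in bond order. Put in one line, C2-C9 and C6-C1 are about equally far along at the transition state of the substituted carbon at unsubstituted carbon path.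

Next, repeat the same steps for the other pairing, the one that ends in `CS[C@@:1]1(C)[CH2:9][CH2:6][N:7]=[C:2]1C`. Its saddle point has lengths of 2.43 Å for C2-C1 and 2.49 Å for C6-C9 at the transition state of the substituted carbon at substituted carbon path. C2-C1 has made 21% of its change in bond order, and C6-C9 has made 25% of its change in bond order. Again in one line, at the transition state of the substituted carbon at substituted carbon path, C6-C9 and C2-C1 are about equally far along.

With both saddle points in front of us, place them along their paths: the transition state is early in both paths.

Now put the two barriers next to each other. The barrier in electronic energy above the separated molecules at ωB97M-V/def2-TZVP//B3LYP-D3(BJ)/def2-SVP in the gas phase of the substituted carbon at unsubstituted carbon path and that of the substituted carbon at substituted carbon path lie 0.9 kcal/mol apart, which counts as about the same. The substituted carbon at substituted carbon path and the substituted carbon at unsubstituted carbon path lie too close to name a winner.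

And the two products, set against the starting molecules? The reaction energy in electronic energy between the separate, relaxed molecules of the two sides at ωB97M-V/def2-TZVP//B3LYP-D3(BJ)/def2-SVP in the gas phase on the substituted carbon at substituted carbon path, -78.6 kcal/mol, and that on the substituted carbon at unsubstituted carbon path, -77.9 kcal/mol, are about the same.

One further pair of barriers remains for you to read: the barrier in electronic energy above the separated molecules at B3LYP-D3(BJ)/def2-SVP in the gas phase on the substituted carbon at substituted carbon path, 2.5 kcal/mol, and that on the substituted carbon at unsubstituted carbon path, 3.5 kcal/mol, are about the same.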